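`CO[C:3](=[CH2:4])[N-:7][N+:2]#[C:9]c1ccncc1`

One group is swapped and nothing else: the ring on C9 is 4-pyridyl in one member and 4-fluorophenyl in the other. I start from the drawing, as I would with any new substrate. The 4-pyridyl reaction is `CO[C:3](=[CH2:4])[N-:7][N+:2]#[C:9]c1ccncc1>>CO[C:3]1=[N:7][N:2]=[C:9](c2ccncc2)[CH2:4]1`, and the 4-fluorophenyl starting material is `[CH2:4]=[C:3]([N-:7][N+:2]#[C:9]c1ccc(F)cc1)OC`. Read along the chain: C4 is the methylene end, C3 carries the methoxy group, and C3 is tied through N7 and N2 to C9. The methoxy group and this chain are identical in both members.

One new bond has to form, C9-C4, and it closes the chain into a ring. Each drawn product holds a five-membered ring with two nitrogens side by side. In the same step, C3-C4 drops to a single bond and N7-C3 rises to a double bond, while C9-N2 is drawn triple on the left and double on the right. The changed group stands directly on C9, an atom that gains a bond.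

That placement leaves three practical questions. What does a swap at this spot do to the height of the step? What happens at the reacting atoms at the transition state? Does the swap reach the end of the step?

The level is ωB97M-V/def2-TZVP//B3LYP-D3(BJ)/def2-SVP in the gas phase, the energies are given in electronic energy and a barrier is counted from the reactant at its lowest located minimum, unless something else is named. Across the pair, from the 4-fluorophenyl member to the 4-pyridyl member the barrier in electronic energy above the reactant at its lowest located minimum at ωB97M-V/def2-TZVP//B3LYP-D3(BJ)/def2-SVP in the gas phase goes up by 1.8 kcal/mol, from 11.5 kcal/mol to 13.3 kcal/mol.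

Now the two transition states. The bond to ask about is C9-C4, with the changed group sitting on one of its two ends. The charges are IAO charges and the bond orders are of Wiberg's kind, in the IAO basis, at B3LYP-D3(BJ)/def2-SVP. How long is C9-C4 at the saddle point in each member, and what charge sits on C9 and on C4? The two members are about the same in the C9-C4 distance, the charge on C9 and the charge on C4, all at the transition state.

Where on the path does the saddle point stand? The transition state is early in both members.

Then comes the closed ring at the end of the step. The reaction energy in electronic energy between the reactant and the product, each at its lowest located minimum at ωB97M-V/def2-TZVP//B3LYP-D3(BJ)/def2-SVP in the gas phase for the 4-fluorophenyl member, -56.0 kcal/mol, and that for the 4-pyridyl member, -55.7 kcal/mol, are about the same.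

The barrier question has a second reading as well: the barrier in electronic energy above the reactant at its lowest located minimum at B3LYP-D3(BJ)/def2-SVP in the gas phase for the 4-fluorophenyl member, 14.6 kcal/mol, is lower than that for the 4-pyridyl member, 16.3 kcal/mol.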